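How high is the barrier when an iridium hydride complex meets an aromatic aldehyde? The drawing sets out the step: `COc1cc([CH:3]=[O:1])c(OCc2nccc3ccccc23)cn1.[IrH+:6]<-1<-2<-3<-4<-5(<-[c]6([c]4(C)[c]3(C)[c]2(C)[c-]16C)C)[O:5]CC[NH:7]5C>>COc1cc([CH2:3][OH:1])c(OCc2nccc3ccccc23)cn1.[Ir+:6]<-1<-2<-3<-45(<-[c]6(C)[c]1(C)[c-]4(C)[c]2([c]63C)C)[O:5]CC[N:7]5C`. As drawn, the step is a transfer of two hydrogens, one from iridium and one from nitrogen, to a carbonyl group. In the drawing C3-H6 and O1-H7 form, and Ir6-H6 and N7-H7 break. The source of both geometries and energies is OrbMol v2, a neural network potential. At the start Ir6 carries pentamethylcyclopentadienyl and an amino alkoxide. The amino alkoxide forms a chelate ring through O5 and N7, and N7 carries H7 and a methyl group, while H6 sits on Ir6. The aldehyde carbon C3 stands on a pyridine ring that also bears a methoxy group and an isoquinolinylmethoxy group. The whole is neutral, as the charges drawn on the metal and on its ring cancel. Only this one step of the cycle was computed. The two molecules lie together as one complex at the start and at the end.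

The forecaster saw the drawing, the kind of step, the method and a note on the starting form, and no number. The forecaster reasoned that the ring ligand and the alkoxide pushed electron density into Ir6 and made H6 a good hydride, while coordination made H7 on N7 acidic enough to hydrogen-bond to O1 already in the start, preorganising a cyclic outer-sphere path. It judged the aldehyde unhindered, yet took the alkoxy groups and the pyridine-type nitrogen on its ring to make C3 somewhat less electrophilic (mistakenly in the case of the nitrogen, which withdraws electrons and makes C3 more electrophilic), and it credited contact between the aromatic ring and the methylated ligand with a dispersion gain at the transition state. It therefore anticipated a low barrier, with hydride transfer leading and proton transfer following, since O1 turned basic only as C3 accepted H6. For the energy change, it set the strong new C3-H6 and O1-H7 bonds against an unsaturated metal centre, relieved by donation from the amido nitrogen and the alkoxide and by a hydrogen bond from the new alcohol, and it settled on a step near thermoneutral, slightly uphill. At the saddle point it placed H6 about midway in character yet still closer to the metal, with Ir6-H6 stretched only modestly and C3-H6 still long.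

OrbMol v2 was fitted to ωB97M-V/def2-TZVPD; a small network taught at that level on similar steps corrected its electronic energies. Electronic energies hold no zero-point energy, while a hydrogen moves in this step. The zero is the starting form, in gas-phase electronic energy. The step has a barrier that comes to 11.1 kcal/mol and an activation barrier of 16.7 kcal/mol for the way back. One arrangement and conformer of the partners was followed, and a lower one is not ruled out. Counted from the start, the final form is 5.6 kcal/mol lower. On the barrier the forecaster gave 9.0 kcal/mol, which is 2.1 kcal/mol too low. The guess for the end minus the start, 1.5 kcal/mol, came out 7.1 kcal/mol too high.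

The hydride still bridges metal and carbon at the saddle point, nearer to carbon, while the proton is on the move. Ir6-H6 passes from 1.60 Å in the reactant form to 1.97 Å at the saddle point. The guess of 1.71 Å for Ir6-H6 in the transition structure proved 0.26 Å too short. At the transition state C3-H6 is 1.20 Å, in the product form 1.09 Å. For C3-H6 in the transition state the guess came to 1.60 Å, 0.40 Å too long. At the saddle point the angle Ir6-H6-C3 comes to 150°. On the carbonyl side, O1-C3 goes from 1.21 Å through 1.32 Å in the transition state to 1.41 Å. Along the path of the proton, N7-H7 is 1.02 Å in the reactant form and 1.12 Å at the saddle, and O1-H7 is 0.98 Å in the product form. No length is given for O1-H7 in the transition state, where the method is less certain. Within the chelate ring, Ir6-N7 is 2.17 Å in the reactant form, 2.12 Å at the transition state and 1.96 Å in the product form. In the reactant form Ir6-O5 is 2.07 Å, at the transition state 2.00 Å, in the product form 1.97 Å. The aromatic ring on C3 faces the ring ligand of Ir6, and the opposite arrangement was not computed.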